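Let us start with what is on the board. The amino member is `N[c:7]1[cH:3][c:2](O)[nH][cH:6]1`, a five-membered ring with a hydroxyl group on C2, a ring nitrogen between C2 and C6, and an amino group on C7. The hydrogen member, `O[c:2]1[nH][cH:6][cH:7][cH:3]1`, has the same skeleton with only a hydrogen on C7. In both, C2-C6 forms across the ring, and the nitrogen ends as the bridge of a three-membered ring, as in `N[C:7]1=[CH:3][C@:2]2(O)N[C@H:6]12`. The changed group sits next to a reacting atom: C7 is bonded to C6 and is itself no end of the new bond.

What would one say from the drawings alone? The forecaster reasoned that the cost of the step is shared by both members. It reasoned that a further lone pair pushed into this ring would add little to the reactant and might even make it uncomfortable. At the transition state the amino group was expected to help the neighbouring C6 through the enamine-like unit that is taking shape. The forecaster concluded that the amino member would have the lower barrier, but that the gap should stay slight since the group is on no bond-forming atom.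

Before any energy we fix our convention: unless something else is named, an energy here is an electronic energy at ωB97M-V/def2-TZVP on geometries from B3LYP-D3(BJ)/def2-SVP in the gas phase, and a barrier is counted from the minimum at the reactant end of the path. On the question of which member, the blind forecast that the amino member would have the lower barrier holds: the barrier in electronic energy above the minimum at the reactant end of the path at ωB97M-V/def2-TZVP//B3LYP-D3(BJ)/def2-SVP in the gas phase for the amino member, 81.0 kcal/mol, is lower than that for the hydrogen member, 96.6 kcal/mol. As to the size of the difference, the blind forecast of 2.0 kcal/mol for the gap by which the amino member would lie below the other, both barriers taken in electronic energy above the minimum at the reactant end of the path at ωB97M-V/def2-TZVP//B3LYP-D3(BJ)/def2-SVP in the gas phase, came out 13.6 kcal/mol too small. In the computed energies, the barrier in electronic energy above the minimum at the reactant end of the path at ωB97M-V/def2-TZVP//B3LYP-D3(BJ)/def2-SVP in the gas phase of the amino member lies 15.6 kcal/mol below that of the hydrogen member.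

Now we look at each transition state in turn. The bond to ask about is the new one, C2-C6. The optimised saddle point has a C2-C6 distance of 1.88 Å at the transition state of the amino member, and its counterpart has a C2-C6 distance of 1.85 Å at the transition state of the hydrogen member. As for the place along the path, the transition state is central in both members.

Next, the charges on the two ends of that bond, and a word on terms: by bond order is meant the Wiberg bond order in the IAO basis, by charge the IAO charge, at B3LYP-D3(BJ)/def2-SVP. On the hydroxyl-bearing carbon we find a charge of 0.42 e on C2 at the transition state of the amino member, against a charge of 0.44 e on C2 at the transition state of the hydrogen member. On the carbon beside the changed group, the charge on C6 at the transition state of the hydrogen member, -0.22 e, is more positive than that at the transition state of the amino member, -0.31 e.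

Where does the step end? In the calculation, the reaction energy in electronic energy between the minima at the two ends of the path at ωB97M-V/def2-TZVP//B3LYP-D3(BJ)/def2-SVP in the gas phase for the amino member, 64.4 kcal/mol, is lower than that for the hydrogen member, 74.5 kcal/mol.

We come back to the transition state for the closing question. Which charge on C6 goes with which barrier in this pair?

In this pair the lower barrier in electronic energy above the minimum at the reactant end of the path at ωB97M-V/def2-TZVP//B3LYP-D3(BJ)/def2-SVP in the gas phase goes with the more negative charge on C6 at the transition state.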